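`CCOC(=O)C(C)(C)[C:4]#[CH:7].C[S:5][OH:6]`

Two bonds to make, C7-H6 and C4-S5, and one to break, O6-H6, all in this step: `CCOC(=O)C(C)(C)[C:4]#[CH:7].C[S:5][OH:6]>>CCOC(=O)C(C)(C)[C:4](=[CH2:7])[S@:5](C)=[O:6]`. Taking the partners one at a time. The alkyne is `CCOC(=O)C(C)(C)[C:4]#[CH:7]`: C7 is the terminal carbon and carries its own hydrogen, C4 is the inner carbon, and C4 is attached to a quaternary carbon bearing two methyl groups and the ethyl ester group. The other partner is `C[S:5][OH:6]`: S5 has a methyl group and O6, and O6 has H6. In the drawn product `CCOC(=O)C(C)(C)[C:4](=[CH2:7])[S@:5](C)=[O:6]`, C4 carries S5, C7 is a methylene end with the former H6 as its second hydrogen, and O6 is double-bonded to S5 and carries no hydrogen. C7-C4 is drawn triple on the left and double on the right. The quaternary carbon and the ester group stay as drawn on both sides. H6 moves from O6 to C7, and S5 attaches to C4.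

As drawn, from left to right, this step is a syn addition of a sulfenic acid to an alkyne over five centres, giving the vinyl sulfoxide.

One convention: what follows is electronic energy at B3LYP-D3(BJ)/def2-SVP in the gas phase, with each barrier counted from the complex of the two partners, wherever nothing else is named. And by bond order is meant the Wiberg bond order in the IAO basis, by charge the IAO charge.

The path runs in one stage. The atoms to watch along the path are H6, O6, C7, S5 and C4: at 50% of the stretch of the path in which the bonds change, the electronic energy at B3LYP-D3(BJ)/def2-SVP in the gas phase is 15.4 kcal/mol above the complex of the two partners, with C7-H6 at 1.54 Å (bond order 0.27), C4-S5 at 2.42 Å (0.32), O6-H6 at 1.08 Å (0.60).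

How high is the top of the path? The computed path tops out at a barrier of 15.7 kcal/mol above the complex of the two partners, in electronic energy at B3LYP-D3(BJ)/def2-SVP in the gas phase. Beside that stands a barrier of 18.6 kcal/mol above the complex of the two partners, in electronic energy at ωB97M-V/def2-TZVP//B3LYP-D3(BJ)/def2-SVP in the gas phase.

Where on the path does the transition state lie? 53% of the stretch of the path in which the bonds change lies before the transition state, and judged by how far the bond changes have come, the transition state is early.

Does the hydrogen leave O6 and arrive at C7 together, or one after the other? Along the path O6-H6 and C7-H6 change together. How do O6-H6 and C7-H6 compare at the transition state? O6-H6 and C7-H6 are about equally far along at the transition state. And where does each of the three bonds reach the midpoint of its change? C7-H6 reaches half of its change at 57% of the stretch of the path in which the bonds change, C4-S5 reaches half of its change at 56% of that stretch, and O6-H6 reaches half of its change at 56% of that stretch.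

Then C7-H6, C4-S5 and O6-H6 once more: at 98% of the stretch of the path in which the bonds change, the electronic energy at B3LYP-D3(BJ)/def2-SVP in the gas phase is 9.4 kcal/mol below the complex of the two partners, with C7-H6 at 1.10 Å (bond order 0.89), C4-S5 at 2.03 Å (0.75), O6-H6 at 1.96 Å (0.05).

At 98% of that stretch the path is not yet at its end: the energy there lies 6.5 kcal/mol above the minimum at the product end of the path. The step as drawn comes to a -15.9 kcal/mol reaction energy between the minima at the two ends of the path, in electronic energy at B3LYP-D3(BJ)/def2-SVP in the gas phase. A basis as small as def2-SVP describes oxidised sulfur poorly. With the geometries unchanged, a better level, ωB97M-V/def2-TZVP, gives this step a reaction energy of -23.1 kcal/mol.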